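The bonds to be made and broken are named by the labels in `N[C:9](C[CH2:2]O)=[O:5]>>N[C@@:9]1([OH:5])C[C@@H:2]1O`: C9-C2 and O5-H2 form, and C2-H2 breaks. The steps classed with this one are steps that start from one molecule, taken from two public data sets and computed anew; they share one pattern of bonds with it: a carbon-carbon bond forms, a hydrogen-oxygen bond forms, a carbon-hydrogen bond breaks and a carbon-oxygen double bond becomes a single bond. Membership goes by the changing bonds and by which of them share an atom, not by what else the molecule bears; the largest member has 10 non-hydrogen atoms. The reactant is an open chain of three carbons with a primary amide at one end and a hydroxyl group at the other. C9 is the amide carbon, with three neighbours: the carbonyl oxygen O5, an amino group and a methylene carbon. That methylene carbon links C9 to C2. C2 is a second methylene carbon, carrying the hydroxyl group, H2 and one further hydrogen. The oxygen that takes up H2 is O5, the carbonyl oxygen, and the hydroxyl oxygen on C2 is a different atom. C9-O5 drops to a single bond in the same step. At the saddle point C9, C2, H2 and O5 form a ring of four atoms. New in the product is a three-membered carbon ring made of C9, C2 and the methylene carbon between them. C9 now has four neighbours and bears the amino group and a new hydroxyl group, made of O5 and the former H2. C2 bears its hydroxyl group and one hydrogen, and both are stereocentres as drawn. Measured from the minimum at the reactant end of the path, the two barriers share one level, B3LYP-D3(BJ)/def2-SVP in the gas phase, which also gave geometries and harmonic frequencies; in this class one molecule passes through the saddle point. To the electronic barrier is added the change in zero-point energy, the energy that a molecule's vibrations keep even at absolute zero. A correction of -2.3 kcal/mol leads from this step's barrier of 83.9 kcal/mol in electronic energy to 81.6 kcal/mol with zero-point energy. Over 96 counted steps of the class: a median correction of -3.5 kcal/mol, -4.5 kcal/mol to -2.6 kcal/mol for four in five; this step's correction lies over that range. With 3.5 kcal/mol taken off, the electronic barrier met the barrier with zero-point energy within 1.0 kcal/mol in at least four of five counted steps; the same serves for a further step of the class. Tried on this step: 83.9 kcal/mol with 3.5 kcal/mol taken off comes to 80.4 kcal/mol; the calculation gives 81.6 kcal/mol: 1.2 kcal/mol off, outside the margin.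

How often such an estimate holds was counted on some computed cases of the class; for further cases it may hold less often.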